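`COC(=O)[C:2](C#N)=[N+:4]=[N-:9].C[CH:5]=[CH2:6]`

Which bonds change when this diazo compound meets propene, how far is the barrier of the step corrected, and what margin belongs on a further reaction of the class?

The ring of reacting atoms at the saddle point holds five atoms, C2, N4, N9, C6 and C5, and they are the labelled atoms of the reaction `COC(=O)[C:2](C#N)=[N+:4]=[N-:9].C[CH:5]=[CH2:6]>>COC(=O)[C@@:2]1(C#N)[N:4]=[N:9][CH2:6][C@@H:5]1C`. As drawn, from left to right, this step is a 1,3-dipolar cycloaddition of a diazo compound to an alkene.

In the diazo compound, C2 is the diazo carbon. It carries a methyl ester group, joined through the carbonyl carbon, and a cyano group, and it bears no hydrogen. C2 is doubly bonded to N4, and N4 is doubly bonded to the terminal nitrogen N9. N4 bears the formal positive charge and N9 the formal negative charge, and the molecule as a whole is neutral. The alkene is propene. Its double bond joins C5, which carries a methyl group and one hydrogen, to C6, a methylene end with two hydrogens.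

Two bonds form, and each joins an end of the diazo unit to a carbon of the alkene. C2-C5 forms between the diazo carbon and the methyl-bearing alkene carbon. N9-C6 forms between the terminal nitrogen and the methylene end. C5-C6 drops to a single bond, and C2-N4 drops to a single bond. N4 and N9 are drawn with a double bond on both sides of the arrow. All atoms of the diazo compound and of propene stay in the product, the two nitrogens among them.

The product is a ring of five atoms that holds both new bonds and carries no formal charges. C2 now bears the ester group, the cyano group, N4 and C5. C5 bears the methyl group, one hydrogen, C2 and C6, and C6 is a methylene group between C5 and N9. C2 and C5 both have a defined configuration as drawn.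

Both barriers count from the separated molecules, at B3LYP-D3(BJ)/def2-SVP in the gas phase, with geometries and harmonic frequencies of that level; in this class two molecules meet at the saddle point. Added here is the change in zero-point energy, the energy that a molecule's vibrations keep even at absolute zero. This reaction's barrier: 15.6 kcal/mol in electronic energy, 17.0 kcal/mol with zero-point energy; the correction is +1.4 kcal/mol. Over 641 counted reactions of the class: a median of +1.6 kcal/mol, +1.2 kcal/mol to +2.0 kcal/mol for four in five. Among these reactions a correction of +1.6 kcal/mol brought the electronic barrier to the one with zero-point energy, within a margin of 0.4 kcal/mol, in at least four cases in five. For this reaction the sum is 17.2 kcal/mol, the computed barrier 17.0 kcal/mol: a gap of 0.2 kcal/mol, inside the margin.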